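`C[CH:3]=[C:7]=O.CC(C)OC[CH:1]=[O:2]`

Two bonds have to form here, C3-C1 and C7-O2. No bond breaks outright: C3-C7 drops to a single bond, and C1-O2 drops to a single bond.

The atoms in question sit in two molecules. In `C[CH:3]=[C:7]=O`, C3 carries a methyl group and a double bond to C7, and C7 carries a second double bond, to an oxygen atom that keeps it to the end. In `CC(C)OC[CH:1]=[O:2]`, C1 has a double bond to O2 and carries a methylene group, which leads through an ether oxygen to an isopropyl group. Read around the new ring, the atoms run C1, C3, C7, O2 and back to C1. The methyl group stays on C3, and the chain with the ether oxygen stays on C1. The product is a lactone with a four-membered ring.

Where is the fork, then? The trans lactone path runs `C[CH:3]=[C:7]=O.CC(C)OC[CH:1]=[O:2]>>CC(C)OC[C@H:1]1[C@H:3](C)[C:7](=O)[O:2]1`. The cis lactone path runs `C[CH:3]=[C:7]=O.CC(C)OC[CH:1]=[O:2]>>CC(C)OC[C@H:1]1[C@@H:3](C)[C:7](=O)[O:2]1`. Both paths share their starting structures and their list of changing bonds, and they part by name alone: one ends at the trans lactone `CC(C)OC[C@@H:1]1[O:2][C:7](=O)[C@H:3]1C`, the other at the cis lactone `CC(C)OC[C@@H:1]1[O:2][C:7](=O)[C@@H:3]1C`, two structures that differ in the configuration at C3. What is open is how each transition state looks, how high each barrier stands, and whether the two paths can be told apart at all.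

How far apart are the atoms of the two new bonds at the saddle point of the trans lactone path? The optimised structure has lengths of 2.40 Å for C3-C1 and 1.71 Å for C7-O2 at the transition state of the trans lactone path. The cis lactone path gets the same question, and its optimised structure has lengths of 2.36 Å for C3-C1 and 1.75 Å for C7-O2 at the transition state of the cis lactone path.

Where do these saddle points lie along the way from the two molecules to the lactone? For all that concerns bonds and atoms from here on, by bond order is meant the Wiberg bond order in the IAO basis, by charge the IAO charge, at B3LYP-D3(BJ)/def2-SVP. On the position of the saddle points, the transition state is early in both paths.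

How high are the barriers? Both paths start from one pair of molecules, and they share one zero. For the energies that come now, barriers are counted from the separated molecules; unless something else is named they are given in electronic energy, in the gas phase, at ωB97M-V/def2-TZVP//B3LYP-D3(BJ)/def2-SVP. In the calculation, the barrier in electronic energy above the separated molecules at ωB97M-V/def2-TZVP//B3LYP-D3(BJ)/def2-SVP in the gas phase on the trans lactone path, 21.7 kcal/mol, and that on the cis lactone path, 22.3 kcal/mol, are about the same.

Can the two be separated? Put as a single gap, the barrier in electronic energy above the separated molecules at ωB97M-V/def2-TZVP//B3LYP-D3(BJ)/def2-SVP in the gas phase of the cis lactone path and that of the trans lactone path lie 0.6 kcal/mol apart, which counts as about the same. For the verdict, the trans lactone path and the cis lactone path lie too close to name a winner.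

What tells the two transition states apart in their geometry? Take the new bond between the two carbon atoms. C3-C1 at the transition state of the trans lactone path, 2.40 Å, is longer than that bond at the transition state of the cis lactone path, 2.36 Å. And the new bond to the oxygen atom? C7-O2 at the transition state of the trans lactone path, 1.71 Å, is shorter than that bond at the transition state of the cis lactone path, 1.75 Å.

What of the charges? O2 is the oxygen atom that enters the ring from the second molecule. The charge on O2 at the transition state of the trans lactone path, -0.36 e, is more positive than that at the transition state of the cis lactone path, -0.40 e. The three carbon atoms of the ring come next. The two paths are about the same in the charge on C3, the charge on C7 and the charge on C1, all at the transition state.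

And the two lactones at the ends of the paths? Each path has its own product, and the reaction energy in electronic energy between the separate, relaxed molecules of the two sides at ωB97M-V/def2-TZVP//B3LYP-D3(BJ)/def2-SVP in the gas phase on the trans lactone path, -37.6 kcal/mol, and that on the cis lactone path, -36.7 kcal/mol, are about the same.

One question remains: what do these two transition states show at the level of their own geometry optimisation? There, the barrier in electronic energy above the separated molecules at B3LYP-D3(BJ)/def2-SVP in the gas phase on the trans lactone path, 17.6 kcal/mol, and that on the cis lactone path, 18.1 kcal/mol, are about the same.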